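A: Here is the molecule: `C(C)([CH2:2][n:1]1c(c(n[cH:5][c:10]1-[c:8]1[c:3]([F:6])ccc[c:7]1[F:9])-n1nccc1)=O)C`.

B: From the isopropyl end, a methylene carbon leads to N1 of a pyrazinone ring, which also carries a carbonyl group and a pyrazole ring. Around that ring sits C10, bonded to C8 of a phenyl ring, and C10-C8 is the moving part.

A: The step is the passage of two joined aromatic rings through a common plane.

B: Which atoms flank that bond?

A: Next to the axis, C3 bears a fluorine, C7 bears a fluorine, N1 bears a methylene carbon and C5 bears a hydrogen.

B: Where do the figures come from?

A: Both energies and geometries stem from OrbMol v2, which is a neural network potential.

B: The forecaster read the drawing alone and saw that the in-plane form paired F6 against the hydrogen on C5, a mild clash perhaps softened by electrostatic attraction, with F9 against the methylene on N1, the serious clash. Fluorine was small, the forecaster reasoned, but the neighbouring carbonyl oxygen pinned the methylene toward the aryl ring, while the isopropyl end could swing away and add little. Passage through the plane was thought to demand opening of the exocyclic angles, bending of the central bond and some puckering at N1. The forecaster set the cost well above that of a simple biaryl with fluorine against hydrogen, and well below that of a truly locked biaryl with every position beside the axis filled. The start was pictured with the rings nearly perpendicular, which removed the trouble between fluorine and methylene, while conjugation across the bond was judged too weak to compete. The unequal sides of the pyrazinone and the asymmetric isobutyl chain were taken to tilt that minimum only a little.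

A: What did the path look like?

B: At the transition state N1 faces C7 and C5 faces C3. The twist about C10-C8 goes from about 65° in the form it leaves to 24° in the transition state and to about 70° in the form it reaches. The guess of 80° for the twist at the start was about 15° too wide.

A: And the contacts?

B: On the edge where N1 faces C7, the closest contact at the transition state is H2···F9 at 1.98 Å. At the saddle point, where C5 meets C3, H5···F6 is down to 2.09 Å.

A: What of the bond itself and its angle?

B: At the saddle point C10-C8 reads 1.50 Å; it is 1.48 Å in the form it leaves and 1.48 Å in the form it reaches. The angle C10-C8-C3 moves from 122° in the form it leaves to 119° at the transition state and to 122° in the form it reaches.

A: What stands behind those geometries?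

B: The potential was trained to match ωB97M-V with def2-TZVPD.

A: Now the energy.

B: Counting starts at the first minimum, in gas-phase electronic energy. The turn takes a climb of 26.8 kcal/mol to the saddle point.

A: The path began from one starting conformer.

B: How did the forecast fare on the barrier?

A: The guess of 15.0 kcal/mol for the barrier ended up 11.8 kcal/mol too low.

B: And the two ends of the path?

A: The end minus the start is 0.0 kcal/mol, too little to call one the lower.

B: Is this the only route through?

A: One ring is symmetric about the axis in the drawing, so a turn in the opposite sense brings equivalent atoms together; it was not computed.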